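Let us start with the frontier orbitals, once you know who is who: partner A is `C[CH:7]=[N+:1]=[N-:4]`, which bears N1, N4 and C7, and partner B is `[CH2:3]=[C:2](C)[N+](=O)[O-]`, which bears C2 and C3. The calculation places the HOMO of partner A at -5.7 eV at B3LYP-D3(BJ)/def2-SVP and the LUMO of partner B at -2.5 eV at B3LYP-D3(BJ)/def2-SVP. For the opposite pairing you have the HOMO of partner B at -8.1 eV at B3LYP-D3(BJ)/def2-SVP and the LUMO of partner A at -1.2 eV at B3LYP-D3(BJ)/def2-SVP. Which pairing lies closer in energy? The gap from the HOMO of partner A to the LUMO of partner B at B3LYP-D3(BJ)/def2-SVP, 3.2 eV, is smaller than the gap from the HOMO of partner B to the LUMO of partner A at B3LYP-D3(BJ)/def2-SVP, 6.8 eV.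

Now look at the drawn structures. In partner A, C7 carries a methyl group and a hydrogen, N1 bears the formal positive charge, and the terminal N4 bears the formal negative charge. In partner B, C2 carries a methyl group and the nitro group, while C3 is a plain methylene end. To reach the product `C[C@H:7]1[CH2:3][C@@:2](C)([N+](=O)[O-])[N:4]=[N:1]1`, C7-C3 forms and N4-C2 forms, and a ring of five atoms closes. C3-C2 drops to a single bond. C7-N1 drops to a single bond as well.

Which way does charge flow as the two meet? One convention before you hear it: charges are IAO charges and bond orders are Wiberg bond orders in the IAO basis, at B3LYP-D3(BJ)/def2-SVP. By the saddle point, partner A has given up 0.22 e of charge at the transition state.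

How close have the two ends come there? The optimised structure has C7-C3 at 2.16 Å and N4-C2 at 2.47 Å at the transition state. Which of the two new bonds has come further? The bond order of N4-C2 at the transition state, 0.18, is smaller than that of C7-C3, 0.38. You can ask the same of the motion over the top, which has a single imaginary frequency of 398i cm-1; in it, C7-C3 makes up 71% of the stretching of the two forming bonds in the imaginary mode. As for the sequence, along the path C7-C3 changes before N4-C2. Does an intermediate appear between the two events? Here the path runs in one stage. And where between the two sides does the top lie? On the bond orders, the two forming bonds have made 28% of their change in bond order on average at the transition state, and the saddle point is early.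

Only now do you need energies, and you need to know how they are counted: barriers are counted from the separated molecules; unless something else is named they are given in free energy (low modes after Grimme, 1 M), in the gas phase, at ωB97X-D/def2-SVP//B3LYP-D3(BJ)/def2-SVP. How high is the climb? It comes out as a barrier of 18.2 kcal/mol in free energy (low modes after Grimme, 1 M) above the separated molecules at ωB97X-D/def2-SVP//B3LYP-D3(BJ)/def2-SVP in the gas phase. And where does the step end? For the ring product you arrive at a reaction energy of -25.4 kcal/mol in free energy (low modes after Grimme, 1 M) between the separate, relaxed molecules of the two sides at ωB97X-D/def2-SVP//B3LYP-D3(BJ)/def2-SVP in the gas phase.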